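The forecaster thought at once of a methyl group changing its seat within one molecule. The reaction is `N=[C:8]=[C:5](O)[CH:2](N)[CH3:3]>>[H]/N=[C:8](/[C:5](O)=[CH:2]\N)[CH3:3]`. The reactant `CC(N)C(O)=C=N` stands on one side. The product `[H]/N=C(C)/C(O)=C\N` stands on the other.

What do the drawn structures show? In the reactant the methyl carbon C3 is bonded to C2, which also bears an amino group and a hydrogen. C2 is bonded to C5, the carbon with the hydroxyl group, and C5 is doubly bonded to C8, which in turn is doubly bonded to nitrogen. In the product C3 is bonded to C8. So C3-C2 breaks and C3-C8 forms. As drawn, C5-C8 drops to a single bond and C5-C2 rises to a double bond. The reacting atoms C3, C2, C5 and C8 form a ring of four atoms at the transition state.

How long should the two partial bonds be? The forecaster reasoned that the methyl carbon must bridge both carbons at once. It reasoned that a shift of this kind cannot bond well to both termini, so both partial bonds should be long. The breaking bond was expected to be slightly the shorter of the two.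

How high should the barrier be? The forecaster judged such shifts to be intrinsically costly. It thought that the amino group would steady positive character on the carbon being left, and that the imine nitrogen would tolerate the incoming bond. In the forecaster's view neither would remove the orbital mismatch. The forecaster expected the loss of the cumulated double bonds and the new conjugated chain to give a strong driving force, which should take something off the cost.

Where should the transition state lie? The forecaster reasoned that two partial bonds of nearly equal length, set against the driving force, should give a central saddle point.

What does the saddle point look like in the calculation? The geometry has lengths of 2.26 Å for C3-C2 and 2.21 Å for C3-C8 at the transition state. On the meaning of the next quantities: by bond order is meant the Wiberg bond order in the IAO basis, by charge the IAO charge, at B3LYP-D3(BJ)/def2-SVP on the data set's geometries. The calculation gives a bond order of 0.37 for C3-C2 at the transition state and a bond order of 0.37 for C3-C8. Along the carbon backbone it gives a bond order of 1.50 for C5-C8 and a bond order of 1.17 for C5-C2. On how far each has come: C3-C2 stands at 63% of its change in bond order, and C3-C8 stands at 36% of its change in bond order. On both: the two forming and breaking bonds have made 50% of their change in bond order on average. The charges come out as -0.54 e on C3, 0.12 e on C8 and 0.05 e on C2.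

What are the energies? A convention is needed for them: unless something else is named, an energy here is an electronic energy at B3LYP-D3/TZVP in the gas phase, and a barrier is counted from the reactant as the data set optimised it on its own. The RGD1 data set reports no path followed from this saddle point at a DFT level; it assigned the saddle point to this reaction with a trained classifier; the energies, at B3LYP-D3/TZVP, are the set's own, and the bond orders and charges are ours, at B3LYP-D3(BJ)/def2-SVP on the set's geometries. The data set lists this step in the opposite direction: the side told here as the reactant is the one that it lists as the product, and the barrier told here is counted from the data set's own energies of the saddle point and of that side. The calculation gives a 59.4 kcal/mol barrier in electronic energy at B3LYP-D3/TZVP in the gas phase (above the reactant as the data set optimised it on its own). For the two sides it gives a -30.3 kcal/mol reaction energy in electronic energy at B3LYP-D3/TZVP in the gas phase (between the molecules of the two sides, each as the data set optimised it on its own). For the way back it gives a reverse barrier in electronic energy at B3LYP-D3/TZVP in the gas phase (above the product as the data set optimised it on its own) that comes to 89.7 kcal/mol.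

What became of the forecast, item by item? On the breaking bond: the blind forecast of 2.12 Å for C3-C2 at the transition state is 0.14 Å shorter than the calculated value and counts as a hit. On the forming bond: the forecast of 2.25 Å for C3-C8 is 0.04 Å longer than the calculated value and counts as a hit. On the place of the saddle point: the blind forecast that the transition state would be central holds: the saddle point is central. On the barrier: the blind forecast of 50.0 kcal/mol for the barrier in electronic energy at B3LYP-D3/TZVP in the gas phase (above the reactant as the data set optimised it on its own) lies 9.4 kcal/mol under the calculated value.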